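How close can a forecast from the structures alone come to the calculation on this step? Let us go through it slowly, one question at a time. The forecaster could see the two reacting molecules, the product, the bonds that change, the level, the medium and what was asked. It could see no number of the calculation: no energy, no length, no charge.

We begin where it began, with the drawing: `C[C:9](C)=[N+:2]=[N-:6].COC(=O)CC[C:5]#[CH:1]>>COC(=O)CC[C:5]1=[CH:1][C:9](C)(C)[N:2]=[N:6]1`.

As drawn, from left to right, this step is a 1,3-dipolar cycloaddition of a diazo compound to an alkyne.

Partner A is `C[C:9](C)=[N+:2]=[N-:6]`, which bears N2, N6 and C9, and partner B is `[CH:1]#[C:5]CCC(=O)OC`, which bears C1 and C5.

Read the labels along each chain. C9 carries two methyl groups and is double-bonded to N2, and N6 is the terminal nitrogen. C1 is the alkyne carbon with the hydrogen, and C5 is the alkyne carbon that holds the chain ending in the ester group. Two bonds form, C9-C1 and N6-C5, so a ring of five atoms closes through C9, N2, N6, C5 and C1. In the drawn product C9-N2 is a single bond and C1-C5 is a double bond.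

From here the forecaster reasoned toward its estimates. The forecaster judged that the ester group stood too far away to conjugate with the triple bond. It expected partner B to behave like a simple terminal alkyne with little activation. The forecaster concluded that the barrier above the complex of the two partners should somewhat exceed those of activated partners. On the lengths, the forecaster reasoned that the carbon end of partner A would attack the open terminal carbon C1. It expected C9-C1 to be the slightly shorter forming bond. It expected N6-C5 to be a little longer, since N6 would approach a carbon bearing an alkyl chain. The forecaster pictured both forming bonds still stretched beyond their product lengths, and it concluded that the transition state should be early.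

Now let us turn to the calculation and stop at each number that meets one of those expectations. The path itself comes first. Along the path the bonds change in one stage.

How high is the saddle point on that path? Unless something else is named, an energy here is an electronic energy at ωB97M-V/def2-TZVP on geometries from B3LYP-D3(BJ)/def2-SVP in the gas phase and a barrier is counted from the complex of the two partners. The calculation gives a barrier of 16.0 kcal/mol at ωB97M-V/def2-TZVP//B3LYP-D3(BJ)/def2-SVP in the gas phase, in electronic energy, above the complex of the two partners. The blind forecast of 20.0 kcal/mol for the barrier in electronic energy above the complex of the two partners at ωB97M-V/def2-TZVP//B3LYP-D3(BJ)/def2-SVP in the gas phase was 4.0 kcal/mol too high.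

A single height hides where the energy goes, and it helps to open it up into the cost of distorting each partner and the attraction between them. The 15.5 kcal/mol of electronic energy to distort partner A, the 10.6 kcal/mol of electronic energy to distort partner B and the electronic interaction energy of -18.5 kcal/mol between them add up to the barrier of 7.6 kcal/mol in electronic energy above the separated molecules at B3LYP-D3(BJ)/def2-SVP in the gas phase. The electronic distortion energy of partner B at B3LYP-D3(BJ)/def2-SVP in the gas phase, 10.6 kcal/mol, is smaller than that of partner A, 15.5 kcal/mol. The step as a whole, from one end of the path to the other, carries a reaction energy of -55.9 kcal/mol at ωB97M-V/def2-TZVP//B3LYP-D3(BJ)/def2-SVP in the gas phase, in electronic energy, between the minima at the two ends of the path.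

What about the frontier orbitals of the two molecules? Partner A has the HOMO of partner A at -5.4 eV at B3LYP-D3(BJ)/def2-SVP and the LUMO of partner A at -1.0 eV at B3LYP-D3(BJ)/def2-SVP. Partner B has the HOMO of partner B at -7.4 eV at B3LYP-D3(BJ)/def2-SVP and the LUMO of partner B at 0.1 eV at B3LYP-D3(BJ)/def2-SVP. The gap from the HOMO of partner A to the LUMO of partner B at B3LYP-D3(BJ)/def2-SVP, 5.5 eV, is smaller than the gap from the HOMO of partner B to the LUMO of partner A at B3LYP-D3(BJ)/def2-SVP, 6.3 eV.

Now for the geometry of the saddle point, one new bond at a time. The path ends with a C9-C1 distance of 1.50 Å at the product end of the path, and the saddle point has a C9-C1 distance of 2.22 Å at the transition state. The forecast of 2.25 Å for C9-C1 was 0.03 Å too long, which counts as a hit.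

On the nitrogen side, the path ends with an N6-C5 distance of 1.44 Å at the product end of the path, and the saddle point has an N6-C5 distance of 2.40 Å at the transition state. The forecast of 2.40 Å for N6-C5 was exactly right, which counts as a hit.

That leaves the bonding itself. The bond orders are of Wiberg's kind, in the IAO basis and the charges are IAO charges, at B3LYP-D3(BJ)/def2-SVP. The forming bonds stand at a C9-C1 bond order of 0.29 at the transition state and an N6-C5 bond order of 0.22. The bonds already present stand at a C9-N2 bond order of 1.29, a C1-C5 bond order of 2.58 and an N2-N6 bond order of 2.26. The two molecules also exchange charge: partner A has given up 0.11 e of charge at the transition state, and partner B has taken up 0.11 e of charge at the transition state. The saddle point carries a synchronicity of 0.83 at the transition state. C9-C1 has made 29% of its change in bond order at the transition state, and N6-C5 has made 21% of its change in bond order. On average the two forming bonds stand at 25% of their change in bond order. The blind forecast that the transition state would be early holds: the transition state is early.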